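I start from the drawing: `C/[CH:6]=[CH:1]/[CH2:9][O:7]/[CH:8]=[CH:4]\c1ccc(Br)cc1>>C[C@@H:6]([CH:1]=[CH2:9])[C@@H:4](c1ccc(Br)cc1)[CH:8]=[O:7]`. C6 carries a methyl group and is doubly bonded to C1. C1 leads on to C9, a methylene end, and C9 is bonded to O7. O7 is bonded to C8, which is doubly bonded to C4. C4 carries a para-bromophenyl ring. That makes a chain of six atoms with a double bond at each end. The step drawn here, read from left to right, is a Claisen-type [3,3]-sigmatropic rearrangement of an allyl vinyl or allyl aryl ether, sulfide or amine. I commit to the bookkeeping. C4-C6 forms and O7-C9 breaks. C8-O7 rises to a double bond, and so does C9-C1. C4-C8 drops to a single bond, and so does C1-C6. The product has a formyl group and a vinyl group on neighbouring carbons. The saddle point is a boat: its ring of six atoms lies roughly as in the boat form of cyclohexane, not as in its chair form.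

How high should this be? The forecaster reasoned that the ring on C4 would conjugate with the C4-C8 double bond and stabilise the reactant. The forecaster reasoned that this would raise the barrier somewhat. It reasoned that a boat would cost more than a chair. And the energy of the whole step? The forecaster reasoned that trading a carbon-oxygen single bond and a carbon-carbon double bond for a carbon-oxygen double bond and a carbon-carbon single bond would be a net gain. It thought the lost aryl conjugation would take back part of that gain. It reasoned that methyl, aryl and formyl groups on neighbouring carbons would take back a further part.

Now I need real energies. What follows is electronic energy at ωB97M-V/def2-TZVP on geometries from B3LYP-D3(BJ)/def2-SVP in the gas phase, with each barrier counted from the reactant at its lowest located minimum, wherever nothing else is named. The saddle point stands at a barrier of 34.2 kcal/mol at ωB97M-V/def2-TZVP//B3LYP-D3(BJ)/def2-SVP in the gas phase, in electronic energy, above the reactant at its lowest located minimum. On the height of the climb: the blind forecast of 33.0 kcal/mol for the barrier in electronic energy above the reactant at its lowest located minimum at ωB97M-V/def2-TZVP//B3LYP-D3(BJ)/def2-SVP in the gas phase turned out 1.2 kcal/mol too low, which counts as a hit.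

Where does the count begin? I have a second zero to try. The same saddle point shows a barrier of 31.9 kcal/mol at ωB97M-V/def2-TZVP//B3LYP-D3(BJ)/def2-SVP in the gas phase, in electronic energy, above the minimum at the reactant end of the path.

Next I keep the structures and change the method. On the geometries optimised at B3LYP-D3(BJ)/def2-SVP, the saddle point's and those of the minima on both sides, the barrier in electronic energy above the reactant at its lowest located minimum in the gas phase comes to 26.6 kcal/mol at B3LYP-D3(BJ)/def2-SVP, 31.3 kcal/mol at B3LYP/6-31G(d), 35.4 kcal/mol at M06-2X/6-31G(d), 33.4 kcal/mol at ωB97X-D/def2-TZVP and 34.2 kcal/mol at ωB97M-V/def2-TZVP. I take the shifts one at a time. Going from B3LYP-D3(BJ)/def2-SVP to B3LYP/6-31G(d)//B3LYP-D3(BJ)/def2-SVP, in electronic energy in the gas phase, raises the barrier, counted from the reactant at its lowest located minimum, by 4.7 kcal/mol. Next, going from B3LYP-D3(BJ)/def2-SVP to M06-2X/6-31G(d)//B3LYP-D3(BJ)/def2-SVP, in electronic energy in the gas phase, raises the barrier, counted from the reactant at its lowest located minimum, by 8.8 kcal/mol. Then, going from B3LYP-D3(BJ)/def2-SVP to ωB97X-D/def2-TZVP//B3LYP-D3(BJ)/def2-SVP, in electronic energy in the gas phase, raises the barrier, counted from the reactant at its lowest located minimum, by 6.8 kcal/mol.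

Now I go on to the product. The step has a reaction energy of -15.5 kcal/mol at ωB97M-V/def2-TZVP//B3LYP-D3(BJ)/def2-SVP in the gas phase, in electronic energy, between the minima at the two ends of the path. The geometry's method shows a reaction energy of -12.7 kcal/mol at B3LYP-D3(BJ)/def2-SVP in the gas phase, in electronic energy, between the minima at the two ends of the path. I also find a reaction energy of -14.0 kcal/mol at ωB97M-V/def2-TZVP//B3LYP-D3(BJ)/def2-SVP in the gas phase, in electronic energy, between the reactant and the product, each at its lowest located minimum. The blind forecast of -13.0 kcal/mol for the reaction energy in electronic energy between the reactant and the product, each at its lowest located minimum at ωB97M-V/def2-TZVP//B3LYP-D3(BJ)/def2-SVP in the gas phase turned out 1.0 kcal/mol too high, which counts as a hit.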